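`COC(=O)[C:3]1=[C:9](c2ccc(Br)cc2)[N:7](C)[C:10](=[O:5])[C:2]1=[O:4]`

Trust the drawing first, and only the drawing. C3 carries the ester group, C9 carries a bromophenyl group and N7 carries a methyl group. C2 bears O4 as a carbonyl oxygen. C10 bears O5 in the same way and sits between N7 and C2. The central ring of the reactant has five members, one of them nitrogen.

The step in question is this: `COC(=O)[C:3]1=[C:9](c2ccc(Br)cc2)[N:7](C)[C:10](=[O:5])[C:2]1=[O:4]>>COC(=O)[C:3](/[C:9](c1ccc(Br)cc1)=[N:7]/C)=[C:2]=[O:4].[C-:10]#[O+:5]`. The step drawn here, read from left to right, is a loss of carbon monoxide from a pyrrole-2,3-dione to an imidoylketene. Two bonds break, N7-C10 and C10-C2, and C10 goes off with O5 as carbon monoxide. In the drawn ketene, N7-C9 rises to a double bond, C2-C3 rises to a double bond and C3-C9 drops to a single bond; in the carbon monoxide, C10-O5 rises to a triple bond.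

What should one look for? The forecaster reasoned that a bond between two adjacent carbonyl carbons would be weak, so C10-C2 should stretch first. It expected the amide bond N7-C10 to resist until the departing fragment had largely detached. The forecaster pictured two stages on a path through one saddle. That saddle should lie near the middle of the path. The forecaster argued that the barrier would have to pay for a lost amide bond with no new bond formed.

These are claims, and claims need testing. In the calculation that follows, barriers are counted from the minimum at the reactant end of the path; unless something else is named they are given in electronic energy, in the gas phase, at B3LYP-D3(BJ)/def2-SVP. Bond orders are Wiberg bond orders in the IAO basis and charges are IAO charges.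

Look at C10: what still ties it to N7 and to C2? 50% into the stretch of the path in which the bonds change, the electronic energy at B3LYP-D3(BJ)/def2-SVP in the gas phase stands at 45.5 kcal/mol above the minimum at the reactant end of the path; N7-C10 is 2.05 Å long (bond order 0.34), C10-C2 is 2.21 Å long (0.29).

Where, then, does the saddle lie? The transition state lies at 55% of the stretch of the path in which the bonds change. The blind forecast that the transition state would be central does not hold: judged by how far the bond changes have come, the transition state is late.

How high is it? The climb comes out as a 45.7 kcal/mol barrier in electronic energy above the minimum at the reactant end of the path at B3LYP-D3(BJ)/def2-SVP in the gas phase. Alongside it stands a 42.5 kcal/mol barrier in electronic energy above the minimum at the reactant end of the path at ωB97M-V/def2-TZVP//B3LYP-D3(BJ)/def2-SVP in the gas phase. The blind forecast of 34.0 kcal/mol for the barrier in electronic energy above the minimum at the reactant end of the path at B3LYP-D3(BJ)/def2-SVP in the gas phase lies 11.7 kcal/mol under the calculated value.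

Which of N7-C10 and C10-C2 moves ahead, if either? N7-C10 reaches half of its change at 36% of the stretch of the path in which the bonds change, and C10-C2 reaches half of its change at 40% of that stretch. As to their sequence, the blind forecast that C10-C2 would change before N7-C10 along the path stays open: the calculation does not settle it.

And the shape of the path? The forecast that the path would run in two stages does not hold: along the path the bonds change in one stage.

Beyond the saddle, what remains of the links to C10? 98% into the stretch of the path in which the bonds change, the electronic energy at B3LYP-D3(BJ)/def2-SVP in the gas phase stands at 40.8 kcal/mol above the minimum at the reactant end of the path; N7-C10 is 2.53 Å long (bond order 0.10), C10-C2 is 2.81 Å long (0.03). At 98% of that stretch the path is not yet at its end: the energy there lies 4.7 kcal/mol above the minimum at the product end of the path. The calculation gives a reaction energy of 36.1 kcal/mol in electronic energy between the minima at the two ends of the path at B3LYP-D3(BJ)/def2-SVP in the gas phase. B3LYP-D3(BJ)/def2-SVP puts this step's reaction energy too high: on the same geometries ωB97M-V/def2-TZVP gives +26.3 kcal/mol.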